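`N#Cc1cccc([C@@H:5]2[CH:9]=[CH:8][O:1]2)c1`

C5 sits in a four-membered ring and carries one hydrogen and a benzene ring, which bears a cyano group meta to C5. Within the ring, C5 is joined to O1 and C9, O1 is joined to C8, and C8 and C9 share the double bond, each with one hydrogen.

What change is drawn? `N#Cc1cccc([C@@H:5]2[CH:9]=[CH:8][O:1]2)c1>>N#Cc1cccc(/[CH:5]=[CH:9]\[CH:8]=[O:1])c1`

O1-C5 breaks, O1-C8 rises to a double bond, C9-C5 rises to a double bond, and C8-C9 drops to a single bond. The ring is gone from the product, C8 has become an aldehyde carbon, and the benzene ring and the aldehyde group stand cis across the new double bond. The step drawn here, read from left to right, is a four-electron ring opening of a 2H-oxete.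

How high is the climb to the saddle point of this opening? The level is ωB97M-V/def2-TZVP//B3LYP-D3(BJ)/def2-SVP in the gas phase and the energies are given in electronic energy, unless something else is named; a barrier is counted from the reactant at its lowest located minimum. For this ring, the calculation finds a barrier of 29.9 kcal/mol in electronic energy above the reactant at its lowest located minimum at ωB97M-V/def2-TZVP//B3LYP-D3(BJ)/def2-SVP in the gas phase.

From which zero is that climb counted? One molecule reacts here, yet two minima are available as starting points: the reactant at its lowest located minimum and the minimum at the end of the path itself. Taken from the end of the path, the opening has a barrier of 30.0 kcal/mol in electronic energy above the minimum at the reactant end of the path at ωB97M-V/def2-TZVP//B3LYP-D3(BJ)/def2-SVP in the gas phase.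

What does the level of theory do to the number when the geometries stay as they are? Across the same structures, the barrier in electronic energy above the reactant at its lowest located minimum in the gas phase, always with the saddle point and the minima on both sides as optimised at B3LYP-D3(BJ)/def2-SVP, comes to 24.9 kcal/mol at B3LYP-D3(BJ)/def2-SVP, 23.9 kcal/mol at B3LYP-D3(BJ)/6-31G(d), 29.4 kcal/mol at PBE0-D3(BJ)/def2-SVP and 29.9 kcal/mol at ωB97M-V/def2-TZVP.

How do those values stand against the level of the geometries? With the functional kept and the basis set changed, set against B3LYP-D3(BJ)/def2-SVP, B3LYP-D3(BJ)/6-31G(d)//B3LYP-D3(BJ)/def2-SVP moves the barrier, counted from the reactant at its lowest located minimum, by 1.0 kcal/mol, which counts as about the same, both in electronic energy in the gas phase. With the basis set kept and the functional changed, set against B3LYP-D3(BJ)/def2-SVP, PBE0-D3(BJ)/def2-SVP//B3LYP-D3(BJ)/def2-SVP raises the barrier, counted from the reactant at its lowest located minimum, by 4.6 kcal/mol, both in electronic energy in the gas phase.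

And what happens once a continuum surrounds the molecule? Two solvents appear in the calculation, each in two models. For the first solvent, going from the gas phase to a conductor-like polarizable continuum model of acetonitrile at B3LYP-D3(BJ)/def2-SVP, in electronic energy, lowers the barrier, counted from the reactant at its lowest located minimum, by 1.8 kcal/mol. Its second model gives a further answer: going from the gas phase to the SMD (solvation model based on density) continuum model of acetonitrile at B3LYP-D3(BJ)/def2-SVP, in electronic energy, lowers the barrier, counted from the reactant at its lowest located minimum, by 1.5 kcal/mol.

The other solvent comes next. In its first model, going from the gas phase to a conductor-like polarizable continuum model of toluene at B3LYP-D3(BJ)/def2-SVP, in electronic energy, moves the barrier, counted from the reactant at its lowest located minimum, by 0.9 kcal/mol, which counts as about the same. In its second model, going from the gas phase to the SMD (solvation model based on density) continuum model of toluene at B3LYP-D3(BJ)/def2-SVP, in electronic energy, moves the barrier, counted from the reactant at its lowest located minimum, by 0.7 kcal/mol, which counts as about the same.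

Where does the step lead?

The opening has a reaction energy of -30.1 kcal/mol in electronic energy between the minima at the two ends of the path at B3LYP-D3(BJ)/def2-SVP in the gas phase.

The step also shows a reaction energy of -22.0 kcal/mol in electronic energy between the minima at the two ends of the path at ωB97M-V/def2-TZVP//B3LYP-D3(BJ)/def2-SVP in the gas phase.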